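Both reactions join the same diene, `[CH2:8]=[CH:5]/[CH:1]=[CH:7]/C`, to an aldehyde, and the aldehyde alone differs: `COC([CH:3]=[O:4])OC` in the dimethoxymethyl member, `[O:4]=[CH:3]C(F)F` in the difluoromethyl member. The varied group sits directly on C3, the aldehyde carbon, an atom that gains a bond; O4, the carbonyl oxygen, stands next to it. On the diene, C8 is a methylene end and C7 carries the methyl group. Drawn in full for the dimethoxymethyl member, the reaction is `C/[CH:7]=[CH:1]/[CH:5]=[CH2:8].COC(OC)[CH:3]=[O:4]>>COC(OC)[C@@H:3]1[CH2:8][CH:5]=[CH:1][C@@H:7](C)[O:4]1`. Two bonds form, C8-C3 and C7-O4, closing a six-membered ring. C5-C1 rises to a double bond. C3-O4 drops to a single bond, C8-C5 drops to a single bond and C1-C7 drops to a single bond.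

With one group exchanged on C3, several things stand open. How high is the barrier in each member? How long is each new bond at the transition state, and does the exchange touch the bond at C3 alone, or also the one at O4 next to it? Where does the step end?

Here the level is ωB97M-V/def2-TZVP//B3LYP-D3(BJ)/def2-SVP in the gas phase, energies are told in electronic energy and a barrier is measured from the separated molecules, save where something else is named. In the calculation, going from the difluoromethyl member to the dimethoxymethyl member raises the barrier in electronic energy above the separated molecules at ωB97M-V/def2-TZVP//B3LYP-D3(BJ)/def2-SVP in the gas phase by 2.6 kcal/mol, from 16.4 kcal/mol to 19.0 kcal/mol.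

Now the transition states, one member beside the other. In each, the reacting atoms form a ring of six atoms, and the shape is exo with respect to the group on C3. The optimised structures show 2.06 Å for C8-C3 and 2.07 Å for C7-O4 at the transition state of the dimethoxymethyl member, against 2.04 Å for C8-C3 and 2.12 Å for C7-O4 at the transition state of the difluoromethyl member. Bond orders are Wiberg bond orders in the IAO basis, at B3LYP-D3(BJ)/def2-SVP. Starting at C3, what has become of C8-C3, and how do the two new bonds compare in their progress? The two members are about the same in the C8-C3 distance, the mean share of their change in bond order that the two forming bonds have made and the synchronicity, all at the transition state. The bond at O4, next to C3, is the remaining one to compare: C7-O4 at the transition state of the dimethoxymethyl member, 2.07 Å, is shorter than that bond at the transition state of the difluoromethyl member, 2.12 Å. Which of the two new bonds has come further in the difluoromethyl member? At the transition state of the difluoromethyl member, C7-O4 is less advanced than C8-C3.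

And where on the path does the saddle point lie? The transition state is early in both members. Where does the step end? The reaction energy in electronic energy between the separate, relaxed molecules of the two sides at ωB97M-V/def2-TZVP//B3LYP-D3(BJ)/def2-SVP in the gas phase for the dimethoxymethyl member, -31.3 kcal/mol, is higher than that for the difluoromethyl member, -34.2 kcal/mol.

How do the two members stand at the level used for the geometries? The barrier in electronic energy above the separated molecules at B3LYP-D3(BJ)/def2-SVP in the gas phase for the difluoromethyl member, 10.0 kcal/mol, is lower than that for the dimethoxymethyl member, 12.7 kcal/mol.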